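`O=[c:3]1[o:6][c:2](-c2ccc(Cl)cc2)[n:9][s:5]1>>O=[C:3]=[O:6].Clc1ccc([C:2]#[N+:9][S-:5])cc1`

`C[Si](C)(C)C[c:2]1[n:9][s:5][c:3](=O)[o:6]1>>C[Si](C)(C)C[C:2]#[N+:9][S-:5].O=[C:3]=[O:6]`

One class holds both reactions shown: taken from left to right as drawn, either one is a loss of carbon dioxide from a 1,3,4-oxathiazol-2-one to a nitrile sulfide.

Same in both members: the left-hand side is one molecule, a five-membered ring running C2, N9, S5, C3, O6 and back to C2, with a carbonyl oxygen on C3. The right-hand side is two molecules: carbon dioxide, built from C3, O6 and that carbonyl oxygen, and a nitrile sulfide, the open chain C2, N9, S5, with a formal plus charge on N9 and a formal minus charge on S5. Two ring bonds are gone on the right: C2-O6 breaks and S5-C3 breaks. No bond appears between atoms that were unconnected on the left. What the right-hand side has in their place is bond order: C3-O6 rises to a double bond, and C2-N9 is drawn as a triple bond. The one change from member to member is the group on C2. In the 4-chlorophenyl member, a carbon of the benzene ring is bonded straight to C2, and the chlorine stands at the opposite ring position, further off. In the (trimethylsilyl)methyl member, a methylene carbon is bonded to C2, and the silicon with its three methyl groups stands one atom further off. On both sides of each reaction, the group sits on C2, an atom whose bonds change.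

Both reaction energies are defined alike: the difference between the separate, relaxed molecules of the two sides, with the left-hand side subtracted; reaction energies are ranked with their signs, the more negative being the lower, and not ranked at 1.0 kcal/mol or less apart; neither the kind of energy nor the level changes: each number is an electronic reaction energy at B3LYP-D3(BJ)/def2-SVP; the structures of reactants and products were optimised once, in the gas phase, and both media use them.

The 4-chlorophenyl member's reaction energy in the gas phase amounts to 14.8 kcal/mol, the (trimethylsilyl)methyl member's to 14.3 kcal/mol; the two differ by 0.5 kcal/mol: too close to call.

In a conductor-like polarizable continuum model of acetonitrile, 12.4 kcal/mol is computed as the reaction energy of the 4-chlorophenyl member, 10.9 kcal/mol as that of the (trimethylsilyl)methyl member: the (trimethylsilyl)methyl member is lower in reaction energy by 1.5 kcal/mol.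

The difference, the (trimethylsilyl)methyl member's reaction energy less the 4-chlorophenyl member's, is what a formal exchange would cost or give: the (trimethylsilyl)methyl member's reaction forwards together with the 4-chlorophenyl member's backwards.

The step from the gas phase to the conductor-like model of acetonitrile changes the reaction energy of the 4-chlorophenyl member by -2.4 kcal/mol and that of the (trimethylsilyl)methyl member by -3.4 kcal/mol; that takes the difference from -0.5 kcal/mol to -1.5 kcal/mol: a change of 1.0 kcal/mol.

For this class the count runs over 189 pairs, which draw on 157 reactions: the median shift of a reaction energy is 2.4 kcal/mol in size, the median change of a difference 0.3 kcal/mol; eight in ten differences change by 0.8 kcal/mol or less; for the 50 pairs that can be ranked in the gas phase, the ranking in the conductor-like model of acetonitrile is the same in 33, reversed in none and too close to call in 17; this pair is one of the pairs counted for the class.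

If a further pair from the class is to be judged, take the difference as it stands in the gas phase and use that value in the conductor-like model of acetonitrile: eight pairs out of ten stay within 0.8 kcal/mol; the ranking is kept in 33 of 50 ranked pairs; for a single reaction energy the median shift is 2.4 kcal/mol: at least twice a difference's 0.3 kcal/mol; the 0.8 kcal/mol reflects how the differences scatter, not how accurate the continuum model is.

The rule, applied to this pair, misses by 1.0 kcal/mol, outside the 0.8 kcal/mol allowed; in the gas phase no lower member can be named, while in the conductor-like model of acetonitrile the (trimethylsilyl)methyl member lies lower.

How often such an estimate holds was counted on some computed cases of the class; for further cases it may hold less often.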